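Notes to self on this step, as drawn: `COC(=O)[c:7]1c(=O)o[cH:3][cH:8][cH:9]1.C1CC1[CH:1]=[CH2:2]>>COC(=O)[C@:7]12C(=O)O[C@H:3]([CH:8]=[CH:9]1)[CH2:2][C@@H:1]2C1CC1`.

The forecaster pictured the pyrone ring as a four-carbon diene and the vinyl group as the two-carbon partner. As drawn, from left to right, this step is a Diels-Alder reaction of a 2-pyrone with an alkene. Partner A is `COC(=O)[c:7]1[cH:9][cH:8][cH:3]oc1=O`, which bears C3, C7, C8 and C9, and partner B is `[CH2:2]=[CH:1]C1CC1`, which bears C1 and C2.

Reading the drawing: C7 carries the methyl ester group and is bonded to the lactone carbonyl carbon. C3 is bonded to the ring oxygen. C1 carries the cyclopropyl group and C2 is the methylene end of the alkene. Two bonds form, C7-C1 and C3-C2. C9-C8 rises to a double bond, and C7-C9, C8-C3 and C1-C2 each drop to a single bond. C7 ends up quaternary, and the product is a bridged bicyclic lactone.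

The forecaster reasoned that the lactone carbonyl and the ester group would make the diene strongly electron-poor. It reasoned that C3 would be the most electrophilic terminus of that diene. The forecaster assumed that the cyclopropyl group would donate into the double bond and push nucleophilic character onto C2. It concluded that the pairing of C2 with C3 should be the leading interaction. The forecaster expected C7 and C1 to lag because both would be substituted and encumbered. So it expected a markedly asynchronous saddle point, with C3-C2 near a normal forming distance and C7-C1 considerably longer. On the energy side, the forecaster thought that donor-acceptor matching would lower the barrier. It reasoned that disrupting the pyrone ring and building the bridged lactone would push the other way. The forecaster concluded that the transition state should be central because one bond would be well along while the other would be only beginning.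

On to the saddle point. It carries a single imaginary frequency of 525i cm-1, and the path runs in one stage. The optimised structure has a C3-C2 distance of 2.02 Å at the transition state. The forecast of 2.05 Å for C3-C2 is 0.03 Å longer than the calculated value and counts as a hit. For the bond at the ester-bearing carbon, the calculation has a C7-C1 distance of 2.47 Å. The forecast of 2.55 Å for C7-C1 is 0.08 Å longer than the calculated value and counts as a hit. For reference, the finished bonds come to a C3-C2 distance of 1.54 Å at the product end of the path and a C7-C1 distance of 1.58 Å.

How far have the bonds come at the saddle point? By bond order is meant the Wiberg bond order in the IAO basis, by charge the IAO charge, at B3LYP-D3(BJ)/def2-SVP. The new bonds show a bond order of 0.48 for C3-C2 at the transition state and a bond order of 0.26 for C7-C1. In the ring of partner A, the calculation has a bond order of 1.52 for C9-C8, a bond order of 1.32 for C7-C9 and a bond order of 1.28 for C8-C3. The alkene of partner B stands at a bond order of 1.44 for C1-C2. C3-C2 stands at 49% of its change in bond order, and C7-C1 stands at 28% of its change in bond order. The two forming bonds have made 38% of their change in bond order on average. In the imaginary mode, C3-C2 makes up 80% of the stretching of the two forming bonds in the imaginary mode, and C7-C1 makes up 20% of the stretching of the two forming bonds in the imaginary mode. The blind forecast that the transition state would be central does not hold: the saddle point is early.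

Which way does charge move between the partners? Partner B has given up 0.14 e of charge at the transition state, and partner A has taken up 0.14 e of charge at the transition state. On the orbital side, the gap from the HOMO of partner A to the LUMO of partner B at B3LYP-D3(BJ)/def2-SVP, 7.3 eV, is larger than the gap from the HOMO of partner B to the LUMO of partner A at B3LYP-D3(BJ)/def2-SVP, 4.1 eV.

Now the energies. The level is PBE0-D3(BJ)/def2-TZVP//B3LYP-D3(BJ)/def2-SVP in the gas phase and the energies are given in electronic energy with zero-point energy, unless something else is named; a barrier is counted from the separated molecules. Bending the partners into their saddle-point shapes is the next item: the electronic distortion energy of partner B at B3LYP-D3(BJ)/def2-SVP in the gas phase, 11.9 kcal/mol, is smaller than that of partner A, 23.0 kcal/mol. The 23.0 kcal/mol of electronic energy to distort partner A, the 11.9 kcal/mol of electronic energy to distort partner B and the electronic interaction energy of -22.3 kcal/mol between them add up to the barrier of 12.6 kcal/mol in electronic energy above the separated molecules at B3LYP-D3(BJ)/def2-SVP in the gas phase. For the whole step, the calculation arrives at a reaction energy of -26.4 kcal/mol in electronic energy with zero-point energy between the separate, relaxed molecules of the two sides at PBE0-D3(BJ)/def2-TZVP//B3LYP-D3(BJ)/def2-SVP in the gas phase. The climb to note down comes out as a 15.0 kcal/mol barrier in electronic energy with zero-point energy above the separated molecules at PBE0-D3(BJ)/def2-TZVP//B3LYP-D3(BJ)/def2-SVP in the gas phase. The blind forecast of 23.0 kcal/mol for the barrier in electronic energy with zero-point energy above the separated molecules at PBE0-D3(BJ)/def2-TZVP//B3LYP-D3(BJ)/def2-SVP in the gas phase lies 8.0 kcal/mol over the calculated value.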